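`C1CC[CH:5]=[N+:7]([O-:3])C1.COC(=O)C[C:6]#[CH:9]`

The ring of atoms in which the bonds change here has five members, C5, N7 and O3 from one partner and C6 and C9 from the other, in the reaction drawn as `C1CC[CH:5]=[N+:7]([O-:3])C1.COC(=O)C[C:6]#[CH:9]>>COC(=O)C[C:6]1=[CH:9][C@H:5]2CCCC[N:7]2[O:3]1`. As drawn, from left to right, this step is a 1,3-dipolar cycloaddition of a nitrone to an alkyne.

The nitrone is `C1CC[CH:5]=[N+:7]([O-:3])C1`: C5 carries one hydrogen and is drawn double-bonded to N7, and N7 bears a formal positive charge and is joined to O3, which bears a formal negative charge. The other ring atoms of that partner are four methylene carbons. The alkyne is `COC(=O)C[C:6]#[CH:9]`: C9 is the terminal carbon with its hydrogen, and C6 carries a methylene group that leads to the methyl ester group.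

Reading across the arrow, two bonds form, C5-C9 and O3-C6. C5-N7 drops to a single bond, and C9-C6, a triple bond on the left, is a double bond on the right. In the drawn product, `COC(=O)C[C:6]1=[CH:9][C@H:5]2CCCC[N:7]2[O:3]1`, the new ring shares C5-N7 with the ring of the nitrone, and C5 is a stereocentre. What the drawing leaves open is how high the climb is and where the transition state lies.

In what follows, energies are given in electronic energy at B3LYP-D3(BJ)/def2-SVP in the gas phase and a barrier is counted from the complex of the two partners, unless something else is named. Here bond orders are Wiberg bond orders in the IAO basis. The pairs of atoms to watch are C5 with C9 and O3 with C6. In the calculation, the point at 1% of the stretch of the path in which the bonds change has an electronic energy at B3LYP-D3(BJ)/def2-SVP in the gas phase of 8.5 kcal/mol above the complex of the two partners, with 2.64 Å for C5-C9 (bond order 0.05), 2.52 Å for O3-C6 (0.05).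

How high does the path climb? The climb comes out as a barrier of 18.7 kcal/mol at B3LYP-D3(BJ)/def2-SVP in the gas phase, in electronic energy, above the complex of the two partners. Beside it stands a barrier of 21.0 kcal/mol at ωB97M-V/def2-TZVP//B3LYP-D3(BJ)/def2-SVP in the gas phase, in electronic energy, above the complex of the two partners.

Where does the transition state lie on this path? 43% of the stretch of the path in which the bonds change lies before the transition state. How far have the two forming bonds changed there? The two forming bonds have made 34% of their change in bond order at the transition state, on average: by that measure (under 40% early, over 60% late) it is early; where it lies on the way, in per cent of the stretch, is another measure. The path has a single stage.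

Looking again at C5 with C9 and O3 with C6, the point at 97% of the stretch of the path in which the bonds change has an electronic energy at B3LYP-D3(BJ)/def2-SVP in the gas phase of 20.8 kcal/mol below the complex of the two partners, with 1.61 Å for C5-C9 (bond order 0.95), 1.45 Å for O3-C6 (0.96). At 97% of that stretch the path is not yet at its end: the energy there lies 14.2 kcal/mol above the minimum at the product end of the path. The step has a -35.0 kcal/mol reaction energy at B3LYP-D3(BJ)/def2-SVP in the gas phase, in electronic energy, between the minima at the two ends of the path.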